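Notes to self on the nitrogen shift in `C[NH:8][CH2:6][CH:3]=[C:9]=[O:7]`, which ends as `C[NH:8][C:9](=[O:7])[CH:3]=[CH2:6]`.

Start with what sits where. N8 carries a methyl group and one hydrogen, and it is bonded to the methylene carbon C6. C6 is joined to C3, a carbon with one hydrogen, and C3 is the outer carbon of the ketene unit whose central carbon is C9 and whose oxygen is O7. In the product N8 sits on C9, next to the carbonyl oxygen O7, and C6 has become a terminal methylene end. Reading the two drawings against each other: N8-C9 forms, C6-N8 breaks, C3-C9 drops to a single bond, and C6-C3 rises to a double bond. The reacting atoms N8, C6, C3 and C9 form a ring of four atoms at the transition state.

Now the reasoning from the structures alone. The forecaster reasoned that the lone pair on N8 would attack the ketene carbon C9 as the opening event. It pictured electron density being pushed onto O7 while the nitrogen took on ammonium-like character. The forecaster expected C6-N8 to let go only once the new bond was largely in place, so it expected a path through one saddle point in two stages. For the height, the forecaster argued that the four-membered arrangement and the cleavage of a carbon-nitrogen single bond should cost energy. It thought that the easy addition of an amine to a ketene carbon and the gain on making a conjugated amide would offset part of that cost. The forecaster judged that the saddle would come after much of the bond making but ahead of serious bond breaking, and it therefore guessed a central transition state.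

On to the computed path. Two conventions to fix: unless something else is named, an energy here is an electronic energy at B3LYP-D3(BJ)/def2-SVP in the gas phase, and a barrier is counted from the minimum at the reactant end of the path; and the bond orders are of Wiberg's kind, in the IAO basis.

The place to look in the middle of the stretch is the pair of bonds at nitrogen: at 50% of the stretch of the path in which the bonds change the electronic energy at B3LYP-D3(BJ)/def2-SVP in the gas phase is 21.1 kcal/mol above the minimum at the reactant end of the path, with N8-C9 at 1.65 Å (bond order 0.64), C6-N8 at 1.63 Å (0.89). For the new bond alone, N8-C9 is half changed at 47% of the stretch of the path in which the bonds change. For the old one, C6-N8 is half changed at 68% of that stretch. The sequence of these two: the blind forecast that N8-C9 would change before C6-N8 along the path has the numbers leaning in its favour: they put N8-C9 ahead, though not by enough on every measure for a firm call. On whether the path splits into parts, the forecast that the path would run in two stages does not hold: along the path the bonds change in one stage.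

Where is the top of the hill? In the calculation the transition state lies at 67% of the stretch of the path in which the bonds change. The blind forecast that the transition state would be central holds: judged by how far the bond changes have come, the transition state is central.

The climb itself comes out as a 35.0 kcal/mol barrier in electronic energy above the minimum at the reactant end of the path at B3LYP-D3(BJ)/def2-SVP in the gas phase. A single-point check on the same geometries yields a 38.1 kcal/mol barrier in electronic energy above the minimum at the reactant end of the path at ωB97M-V/def2-TZVP//B3LYP-D3(BJ)/def2-SVP in the gas phase. As for the height, the blind forecast of 32.0 kcal/mol for the barrier in electronic energy above the minimum at the reactant end of the path at B3LYP-D3(BJ)/def2-SVP in the gas phase was 3.0 kcal/mol too low.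

What remains is a look at the same two nitrogen bonds at the product end of the stretch: at 99% of the stretch of the path in which the bonds change the electronic energy at B3LYP-D3(BJ)/def2-SVP in the gas phase is 2.8 kcal/mol below the minimum at the reactant end of the path, with N8-C9 at 1.40 Å (bond order 1.10), C6-N8 at 2.50 Å (0.04).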